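The drawing `CC(C)[N+:4](C)([O-:6])[C:9](C)(C)C>>CC(C)[N:4](C)[O:6][C:9](C)(C)C` puts an isopropyl group and a methyl group on the nitrogen N4, beside the two atoms that react with it, the oxygen O6 and the carbon C9.

The steps of one class all share one pattern of changing bonds between the same elements; in this step a carbon-oxygen bond forms and a carbon-nitrogen bond breaks; the members are steps that start from one molecule, taken from a public data set and computed anew. The sorting looks at the changing bonds and at which of them share an atom, at nothing beyond in the molecule; the members hold up to 10 non-hydrogen atoms.

The reactant is an amine oxide of ten non-hydrogen atoms, eight of them carbon, and it is neutral overall with separated formal charges. N4 bears the positive formal charge and four bonds, and O6 bears the negative formal charge and its one bond, to N4. C9 is the quaternary carbon of a tert-butyl group: its four neighbours are three methyl carbons and N4, and it bears no hydrogen. The isopropyl group joins N4 through a methine carbon that bears one hydrogen and two methyl groups. With four different substituents, N4 is a stereogenic centre in the reactant, and the drawing specifies no configuration. The drawing holds no ring and no multiple bond. Two bonds change, and both end at C9: C9-N4 breaks and C9-O6 forms in the same step. The old and the new neighbour of C9 are the two atoms N4 and O6, which are bonded to each other in the reactant. The product `CC(C)[N:4](C)[O:6][C:9](C)(C)C` is an alkoxyamine and an isomer of the reactant, free of formal charges: O6 now bears two bonds, to N4 and to the tert-butyl carbon C9, and N4 bears three bonds.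

In this class one molecule passes through the saddle point; level, geometries and harmonic frequencies: B3LYP-D3(BJ)/def2-SVP; an ideal gas, 298.15 K, 1 atm; barriers count from the minimum at the reactant end of the path. The Gibbs free energy of activation is the electronic barrier plus the changes in zero-point energy and thermal enthalpy, plus the entropy term, which is minus the temperature times the change in entropy. A correction of -3.3 kcal/mol leads from this step's barrier of 49.7 kcal/mol in electronic energy to 46.4 kcal/mol in free energy. The entropy term alone comes to -0.9 kcal/mol: a single molecule keeps its translation and nearly all its rotation on the way to the saddle point. The class is counted over 137 steps: their median correction is -2.3 kcal/mol, and four in five of them fall between -3.4 kcal/mol and -0.6 kcal/mol; the step told here lies inside that range. For a further step of the class: its electronic barrier less 2.3 kcal/mol, margin 1.7 kcal/mol: enough in at least four of five counted steps. For this step the median correction gives 47.4 kcal/mol, the computed barrier 46.4 kcal/mol: a gap of 1.0 kcal/mol, inside the margin.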